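`[H]/[N:5]=[CH:1]/[CH:3](C)[CH2:2][CH2:4]N`

C3-C2 is a single bond in the middle of the starting molecule, `[H]/N=C/C(C)CCN`, and the opening step breaks it. What sits on either side of that bond?

With labels the molecule reads `[H]/[N:5]=[CH:1]/[CH:3](C)[CH2:2][CH2:4][NH2:9]`. On one side, C3 bears a methyl group and is bonded to C1, the imine carbon, which is doubly bonded to N5. On the other side, C2 is a methylene carbon bonded to C4, and C4 bears the amino nitrogen N9 and, among its hydrogens, H4. The stretch from N5 to H4 counts six atoms: N5, C1, C3, C2, C4, H4. What does the first step do with them?

In step 1 N5-H4 forms and H4-C4 and C3-C2 break. N5 and H4 are the two ends of the six-atom stretch, and at the saddle point the reacting atoms form a ring of six. With the bond in the middle gone, the molecule divides into two. Which two?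

The product side is `C/C=C\N` and `C=CN`, with labels `C/[CH:3]=[CH:1]\[NH2:5]` and `[NH2:9][CH:4]=[CH2:2]`. One of them holds N5, C1 and C3 with the methyl group. There N5 is an amino nitrogen that bears the former H4. N5-C1 drops to a single bond, and C1-C3 rises to a double bond. The other holds C2, C4 and N9. C4-C2 rises to a double bond, and N9 is bonded to C4. Both products are alkenes with an amino group on a double-bond carbon. How far has each of these bonds changed at the saddle point?

The bond orders are of Wiberg's kind, in the IAO basis and the charges are IAO charges, at B3LYP-D3(BJ)/def2-SVP on the data set's geometries. For the three bonds that form or break, the calculation finds N5-H4 with a bond order of 0.56 at the saddle point of step 1, H4-C4 with a bond order of 0.35 and C3-C2 with a bond order of 0.50. The three bonds that only change their order appear as C4-C2 with a bond order of 1.36, C1-C3 with a bond order of 1.38 and N5-C1 with a bond order of 1.42. In distances, the ring has lengths of 1.21 Å for N5-H4 and 1.49 Å for H4-C4 and 2.06 Å for C3-C2.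

Before the labels are carried into the second step, what are they worth there?

An atom keeps its label through the whole chain. Among like atoms of a molecule, which one carries a label on is our convention, no finding.

Where do the two molecules join? In step 2 C3-C4 and C1-N9 form and N9-C4 breaks. C3 is the methyl-bearing alkene carbon of `C/[CH:3]=[CH:1]\[NH2:5]`, and C4 is the nitrogen-bearing alkene carbon of `[CH2:2]=[CH:4][NH2:9]`. N9 is bonded to C4 in the reactant and to C1 in the product. C3, C4, N9 and C1 are the reacting atoms, and at the saddle point they form a ring of four. What single molecule comes of this?

The product is `C=CC(C)C(N)N`, with labels `C[CH:3]([CH:1]([NH2:5])[NH2:9])[CH:4]=[CH2:2]`. C1 now bears two amino groups, those of N5 and N9, and one hydrogen. C1-C3 drops to a single bond. C3 bears the methyl group, C1 and a vinyl group whose inner carbon is C4. The molecule is drawn as an open chain; the ring of four belongs to the saddle point alone.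

How far have the bonds of the second step come at its saddle point? That picture shows C3-C4 with a bond order of 0.80 at the saddle point of step 2, C1-N9 with a bond order of 0.50 and N9-C4 with a bond order of 0.84. The former double bond appears as C1-C3 with a bond order of 1.04. The four-atom ring has lengths of 1.66 Å for C3-C4 and 1.92 Å for C1-N9 and 1.55 Å for N9-C4.

What has changed between the two ends of the chain?

From the first structure to the last, by the labels: N5-H4, C3-C4 and C1-N9 are there at the end and were not at the start; H4-C4, C3-C2 and N9-C4 were there at the start and are not at the end.

How high do the two saddle points lie, and what kind of energy is meant?

A barrier counts from the side before its step, each molecule optimised on its own; all energies are electronic energies, without zero-point or thermal corrections, at B3LYP-D3/TZVP in the gas phase. Energies: the RGD1 data set's own, at B3LYP-D3/TZVP; bond orders and charges: ours, at B3LYP-D3(BJ)/def2-SVP on its geometries; the set tied each saddle point to its reaction by a trained classifier and reports no path followed from any of them at a DFT level.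

What do two entries laid end to end say about a real molecule?

We have joined these steps, which the data set holds as separate entries: one entry's product side is the next entry's reactant side, and its energies in the two entries agree within 0.05 kcal/mol. The numbers do not say that a molecule would take this road. The profile in kcal/mol, heights counted from the starting molecule: step 1, a barrier of 53.1 to a saddle point at 53.1, products at 16.4; step 2, a barrier of 59.5 to a saddle point at 75.9, product at 3.2.

The next three statements concern the single steps, their barriers and the side between them. The largest barrier is step 2's, 59.5 kcal/mol; the largest rise, 75.9 kcal/mol, runs from the starting molecule to step 2's saddle point; both end at that saddle point: judged by electronic energy, no step of this chain is called the slowest. Step 2's barrier, 59.5 kcal/mol, is counted from the products of step 1, which lie 16.4 kcal/mol above the starting molecule: so the saddle point of step 2 lies 75.9 kcal/mol above the starting molecule. From the products of step 1 the way back is lower than the way on: 36.8 kcal/mol back over step 1's saddle point, 59.5 kcal/mol on over step 2's.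

The remaining three look at the chain as a whole. The highest point of this chain is the saddle point of step 2, 75.9 kcal/mol above the starting molecule. The end of this chain lies 3.2 kcal/mol above the starting molecule. The largest rise of this chain, 75.9 kcal/mol, runs from the starting molecule to the saddle point of step 2.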